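What can be read off the drawing before any number is asked for? The reactant `C=[C:4]([C:6](N)=O)[C@@H:9](C)[OH:7]` carries three groups on C4: a terminal methylene group joined to it by a double bond, the amide carbon C6, and the carbinol carbon C9. C6 bears an amino group and a carbonyl oxygen. C9 bears a methyl group, a hydrogen and the hydroxyl oxygen O7. The products are `C=[C:4]=[CH:9]C` and `N[C:6](=O)[OH:7]`.

Which bonds have to change? C6-O7 forms. C6-C4 breaks, and C9-O7 breaks. C9-C4 rises to a double bond. The four atoms C4, C6, O7 and C9 therefore make up a ring of four at the saddle point.

What would one guess from these structures alone? A forecaster expected a costly step, because several bonds change at once within a four-membered ring. The forecaster reasoned that the electrophilic amide carbon and the nucleophilic hydroxyl oxygen should help somewhat. It reasoned that the oxygen lone pair could begin to bond to the carbonyl carbon from a distance, so the new bond should still be long at the saddle point. The forecaster thought that the methyl group would stabilise positive character at C9, so the bond from C9 to oxygen should be well stretched. The forecaster concluded that the breaking bond to oxygen would have lost a greater share of its bond order than the forming one would have won.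

How long are the three bonds in the ring? The calculation gives lengths of 1.60 Å for C6-O7 and 1.74 Å for C6-C4 and 2.18 Å for C9-O7 at the transition state. On the forming bond, the forecast of 1.85 Å for C6-O7 came out 0.25 Å too long. On the breaking bond to oxygen, the forecast of 2.05 Å for C9-O7 came out 0.13 Å too short, which counts as a hit.

Lengths alone do not say how far a bond has changed, and a scale is needed: the charges are IAO charges and the bond orders are of Wiberg's kind, in the IAO basis, at B3LYP-D3(BJ)/def2-SVP on the data set's geometries. On that scale the calculation gives a C6-O7 bond order of 0.66 at the transition state and a C9-O7 bond order of 0.24. As shares of the whole change, C6-O7 stands at 64% of its change in bond order, and C9-O7 stands at 75% of its change in bond order. On which of these two is further along: the blind forecast that C9-O7 would be further along than C6-O7 at the transition state has the numbers leaning in its favour: they put C9-O7 ahead, though not by enough on every measure for a firm call.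

And the carbon-carbon bond that has to break? The calculation finds that C6-C4 stands at 39% of its change in bond order at the transition state, and C9-O7 is further along than C6-C4 at the transition state. What of the bond that becomes part of the allene? The calculation gives a C9-C4 bond order of 1.32 at the transition state. Where does the saddle point stand between the two sides? By the calculation, the transition state is central, and the three forming and breaking bonds have made 59% of their change in bond order on average at the transition state.

Is positive character at C9 visible in the charges? The calculation gives C9 with a charge of 0.10 e and O7 with a charge of -0.60 e.

Only now the energies, and a convention has to come before them: the level is B3LYP-D3/TZVP in the gas phase and the energies are given in electronic energy, unless something else is named; a barrier is counted from the reactant as the data set optimised it on its own. The energies are the RGD1 data set's own, at B3LYP-D3/TZVP; the set assigned the saddle point to this reaction with a trained classifier and reports no path followed from it at a DFT level; bond orders and charges are ours, at B3LYP-D3(BJ)/def2-SVP on the data set's geometries. How high is the climb? The calculation gives a barrier of 76.6 kcal/mol in electronic energy at B3LYP-D3/TZVP in the gas phase (above the reactant as the data set optimised it on its own). Against that, the blind forecast of 48.0 kcal/mol for the barrier in electronic energy at B3LYP-D3/TZVP in the gas phase (above the reactant as the data set optimised it on its own) came out 28.6 kcal/mol too low. How do the two sides compare? The calculation gives a reaction energy of 24.6 kcal/mol in electronic energy at B3LYP-D3/TZVP in the gas phase (between the molecules of the two sides, each as the data set optimised it on its own). For the way back, from allene and carbamic acid, the calculation gives a reverse barrier of 52.0 kcal/mol in electronic energy at B3LYP-D3/TZVP in the gas phase (above the separate products, each as the data set optimised it on its own).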